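As `C[N+:6](=[CH2:9])[N-:5]C(=O)C(F)(F)F.Br[C:4]#[CH:3]>>C[N:6]1[CH2:9][CH:3]=[C:4](Br)[N:5]1C(=O)C(F)(F)F` draws it, C9-C3 and N5-C4 form, C9-N6 drops to a single bond, C3-C4 drops to a double bond, and no bond breaks outright. The molecule that supplies C9 is neutral overall, with formal charges on two adjacent nitrogen atoms. N6 carries the positive charge, a methyl group and the double bond to C9, a methylene carbon with two hydrogens. N5 carries the negative charge and a trifluoroacetyl group, whose carbonyl carbon is bonded directly to N5 and whose other carbon bears three fluorines. The other molecule is bromoacetylene, with a triple bond between C3 and C4; C3 bears a hydrogen and C4 bears the bromine. What is new in the product is a ring of five atoms, and the formal charges are gone. C9 now bears C3 and a single bond to N6, C3 bears a hydrogen and C9, and C4 bears the bromine and N5, while N5 bears the trifluoroacetyl group, N6 and C4.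

For this reaction's class there is a card (a summary in numbers, counted over reactions of one class), made from 42 reactions that we computed ourselves; as drawn, each is a 1,3-dipolar cycloaddition of an azomethine imine to an alkyne; without exception they pair an azomethine imine with a terminal alkyne; of each the card counts the path that bonds the substituted carbon of the alkyne to the nitrogen end of the dipole. A barrier counts from the separated molecules; all energies are electronic, at ωB97M-V/def2-TZVP//B3LYP-D3(BJ)/def2-SVP in the gas phase. The card's barriers: median 9.9 kcal/mol; eight in ten from 4.4 kcal/mol to 13.3 kcal/mol. As an estimate for a member left out, the median of the others has a mean absolute error of 2.7 kcal/mol; for 43% of the members it lies within two kcal/mol. This reaction's own estimate, made without it, is 9.9 kcal/mol. 12.7 kcal/mol is the barrier from this reaction's own calculation. Against the card's middle eight tenths this barrier lies inside the span. By 2.8 kcal/mol the estimate is too low: a miss about as large as the card's mean error, 2.7 kcal/mol. At the saddle point, eight of ten of the card's reactions show C9-C3 at 2.05 Å to 2.28 Å; estimate 2.15 Å, calculation 2.12 Å; eight of ten of the card's reactions show N5-C4 at 2.39 Å to 2.62 Å; estimate 2.50 Å, calculation 2.59 Å.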